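On the left of `CC[N+:3](=[CH2:4])[O-:6].C[C:1](C)=[N:2]CC#N>>CC[N:3]1[CH2:4][C:1](C)(C)[N:2](CC#N)[O:6]1`, N3 carries an ethyl group and the formally negative O6, and it is joined by a double bond to C4, a bare methylene end. In the other molecule, C1 carries two methyl groups and a double bond to N2, and N2 carries the cyanomethyl group. On the right, two bonds form: C4-C1 is a new bond, and O6-N2 is a new bond. C4-N3 drops to a single bond, and C1-N2 drops to a single bond. A five-membered ring closes through N3, C4, C1, N2 and O6.

The step drawn here, read from left to right, is a 1,3-dipolar cycloaddition of a nitrone to an imine. This way round is one of two ways in which these two partners could add; calculation alone does not settle which way such partners take in an experiment.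

The saddle point of this path is exo in shape. It and the minima on both sides were optimised at B3LYP-D3(BJ)/def2-SVP, and every other level here is a single point on those geometries. How high is the barrier at the geometry's own level? What do the other levels give on the same structures? And what happens to the reaction energy from level to level?

Unless something else is named, barriers are counted from the separated molecules and given in electronic energy, in the gas phase, at B3LYP-D3(BJ)/def2-SVP. For the climb to the saddle point, the calculation gives a barrier that comes to 15.9 kcal/mol above the separated molecules, in electronic energy at B3LYP-D3(BJ)/def2-SVP in the gas phase.

What stands there once the dispersion term is left out, with the basis set kept? The same saddle point carries a barrier that comes to 24.6 kcal/mol above the separated molecules, in electronic energy at B3LYP/def2-SVP//B3LYP-D3(BJ)/def2-SVP in the gas phase.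

Now the dispersion term returns and the basis set changes. The same structures carry a barrier that comes to 23.2 kcal/mol above the separated molecules, in electronic energy at B3LYP-D3(BJ)/def2-TZVP//B3LYP-D3(BJ)/def2-SVP in the gas phase.

Then a different functional comes in, on that same basis set. Here the saddle point carries a barrier that comes to 23.5 kcal/mol above the separated molecules, in electronic energy at ωB97M-V/def2-TZVP//B3LYP-D3(BJ)/def2-SVP in the gas phase.

Now the reaction energies, in the same order of levels. The step starts with a reaction energy that comes to 3.3 kcal/mol between the separate, relaxed molecules of the two sides, in electronic energy at B3LYP-D3(BJ)/def2-SVP in the gas phase. Next comes a reaction energy that comes to 11.6 kcal/mol between the separate, relaxed molecules of the two sides, in electronic energy at B3LYP/def2-SVP//B3LYP-D3(BJ)/def2-SVP in the gas phase. The third entry is a reaction energy that comes to 11.8 kcal/mol between the separate, relaxed molecules of the two sides, in electronic energy at B3LYP-D3(BJ)/def2-TZVP//B3LYP-D3(BJ)/def2-SVP in the gas phase. The last of the four is a reaction energy that comes to 1.3 kcal/mol between the separate, relaxed molecules of the two sides, in electronic energy at ωB97M-V/def2-TZVP//B3LYP-D3(BJ)/def2-SVP in the gas phase.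

How far does each barrier stand from the one at the geometry's own level? For the dispersion term, at B3LYP-D3(BJ)/def2-SVP, in electronic energy, the D3(BJ) dispersion term lowers the barrier, counted from the separated molecules, by 8.7 kcal/mol. Next in the same order, set against B3LYP-D3(BJ)/def2-SVP, B3LYP-D3(BJ)/def2-TZVP//B3LYP-D3(BJ)/def2-SVP raises the barrier, counted from the separated molecules, by 7.3 kcal/mol; both barriers are in electronic energy in the gas phase. And for the remaining level, set against B3LYP-D3(BJ)/def2-SVP, ωB97M-V/def2-TZVP//B3LYP-D3(BJ)/def2-SVP raises the barrier, counted from the separated molecules, by 7.6 kcal/mol; both barriers are in electronic energy in the gas phase.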